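The methoxycarbonyl member is `COC(=O)[CH:4]=[N+:9]=[N-:1].COC(=O)C[C:7]#[CH:3]>>COC(=O)C[C:7]1=[CH:3][N:1]=[N:9][C@@H:4]1C(=O)OC`, and the methyl member is `C[CH:4]=[N+:9]=[N-:1].COC(=O)C[C:7]#[CH:3]>>COC(=O)C[C:7]1=[CH:3][N:1]=[N:9][C@@H:4]1C`.

The two reactions drawn here belong to one class: read from left to right, each is a 1,3-dipolar cycloaddition of a diazo compound to an alkyne.

The single change between the two structures is the group on C4: a methoxycarbonyl group in the methoxycarbonyl member, a methyl group in the methyl member. C4 is the carbon of the diazo unit. It carries one hydrogen and that group, and it is bonded to N9, the central nitrogen with a positive formal charge, which is bonded in turn to the terminal nitrogen N1 with a negative formal charge. The diazo compound of the methoxycarbonyl member is methyl diazoacetate, and that of the methyl member is diazoethane. Both reactions share one partner, a terminal alkyne whose triple bond joins C3, which carries hydrogen, to C7, which carries a methylene group bearing a methyl ester. In both reactions two bonds form, C4-C7 and N1-C3, and no bond breaks as drawn. C4-N9 drops to a single bond, and C7-C3 is a double bond in the product. The varied group sits directly on an atom that gains a bond. Each product is a five-membered ring of C4, C7, C3, N1 and N9, with a double bond between N1 and N9, and C4 is a saturated ring carbon that keeps its hydrogen and its group.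

Which barrier is the lower is said only for gaps over 1.0 kcal/mol; for either member a barrier is the height above the separated molecules; both levels use one set of geometries, optimised at B3LYP-D3(BJ)/def2-SVP; all barriers here are electronic energies in the gas phase.

The barriers at B3LYP/def2-SVP are 21.1 kcal/mol for the methoxycarbonyl member and 16.7 kcal/mol for the methyl member, a gap of 4.4 kcal/mol with the methyl member as the lower.

At B3LYP-D3(BJ)/def2-SVP the barrier is 11.6 kcal/mol for the methoxycarbonyl member and 9.4 kcal/mol for the methyl member; the gap is 2.2 kcal/mol, and the lower barrier is the methyl member's.

The methoxycarbonyl member's barrier moves by -9.5 kcal/mol from B3LYP/def2-SVP to B3LYP-D3(BJ)/def2-SVP, the methyl member's by -7.3 kcal/mol; the gap between the two, counted as the methyl member's barrier less the methoxycarbonyl member's, changes from -4.4 kcal/mol to -2.2 kcal/mol, by 2.2 kcal/mol.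

Over 327 counted pairs, made of 313 reactions of this class, a single barrier moves by a median of 6.9 kcal/mol, the gap of a pair by a median of 0.7 kcal/mol, signs left aside; eight of ten gaps stay within 1.8 kcal/mol; counted over the 238 pairs whose gap is called at B3LYP/def2-SVP: the same order at B3LYP-D3(BJ)/def2-SVP in 184, the other order in 11, too close to call in 43; this pair is one of those counted.

As for a further pair of this class, the gap at B3LYP/def2-SVP carries over to B3LYP-D3(BJ)/def2-SVP as it is, within 1.8 kcal/mol in eight cases of ten; a single barrier is another matter: its median move, 6.9 kcal/mol, is at least twice the gap's, 0.7 kcal/mol; what is counted is what the change of level does to a pair's gap, not the error of either level.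

This pair's own move of the gap, 2.2 kcal/mol, lies beyond the 1.8 kcal/mol that covers eight cases of ten; the order of the two holds, with the methyl member the lower at B3LYP/def2-SVP as at B3LYP-D3(BJ)/def2-SVP.

How often such an estimate holds was counted on some computed cases of the class; for further cases it may hold less often.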